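The bonds to make in `C=C[N:9]=[N+:4]=[N-:8].CN(C)/[CH:3]=[CH:1]/C#N>>C=C[N:9]1[N:4]=[N:8][C@@H:3](N(C)C)[C@@H:1]1C#N` are N9-C1 and N8-C3. N9 is the azide nitrogen that carries the vinyl group, and N8 is the end nitrogen of the azide. C1 carries the cyano group and C3 carries the dimethylamino group. Along the way, N9-N4 drops to a single bond and C1-C3 drops to a single bond. The two new bonds link N9, N4, N8, C3 and C1 into the five-membered ring of the product.

The step drawn here, read from left to right, is a 1,3-dipolar cycloaddition of an azide to an alkene.

As someone who makes molecules, I want a barrier for this step, and a barrier always belongs to some level of theory. The saddle point and the minima on both sides were optimised at B3LYP-D3(BJ)/def2-SVP, and every other level here is a single point on those structures. How high is the barrier at that level? What do the other two levels give for this same saddle point? How far apart do those figures stand? And what happens to the reaction energy from level to level?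

Unless something else is named, an energy here is an electronic energy at B3LYP-D3(BJ)/def2-SVP in the gas phase and a barrier is counted from the separated molecules. At the optimised saddle point, the calculation gives a barrier that comes to 22.2 kcal/mol in electronic energy above the separated molecules at B3LYP-D3(BJ)/def2-SVP in the gas phase. A single point on that structure gives a barrier that comes to 27.8 kcal/mol in electronic energy above the separated molecules at B3LYP/6-31G(d)//B3LYP-D3(BJ)/def2-SVP in the gas phase. Another single point on it brings a barrier that comes to 25.0 kcal/mol in electronic energy above the separated molecules at PBE0-D3(BJ)/def2-TZVP//B3LYP-D3(BJ)/def2-SVP in the gas phase.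

Now the other side of the step: the ring `C=CN1N=N[C@@H](N(C)C)[C@@H]1C#N`, set against the starting azide `C=CN=[N+]=[N-]` and the alkene `CN(C)/C=C/C#N`. The optimised minima give a reaction energy of -14.1 kcal/mol in electronic energy between the separate, relaxed molecules of the two sides at B3LYP-D3(BJ)/def2-SVP in the gas phase. A single point on those structures gives a reaction energy of -8.8 kcal/mol in electronic energy between the separate, relaxed molecules of the two sides at B3LYP/6-31G(d)//B3LYP-D3(BJ)/def2-SVP in the gas phase. Another single point on them brings a reaction energy of -17.3 kcal/mol in electronic energy between the separate, relaxed molecules of the two sides at PBE0-D3(BJ)/def2-TZVP//B3LYP-D3(BJ)/def2-SVP in the gas phase.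

Back to the barrier, with each single point set against the level of the geometry. From B3LYP-D3(BJ)/def2-SVP to B3LYP/6-31G(d)//B3LYP-D3(BJ)/def2-SVP the barrier, counted from the separated molecules, rises by 5.6 kcal/mol; both barriers are in electronic energy in the gas phase. From B3LYP-D3(BJ)/def2-SVP to PBE0-D3(BJ)/def2-TZVP//B3LYP-D3(BJ)/def2-SVP the barrier, counted from the separated molecules, rises by 2.8 kcal/mol; both barriers are in electronic energy in the gas phase.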